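The question is how far along its path the saddle point of this step lies, how that goes with the reaction energy, and where the step stands among its like.

At the reactant end of the path, before any bond has started to change, the reaction stands as drawn: `[Cl:2][C:7][Cl:1].C1COC([C:9]#[CH:6])O1>>C1COC([C:9]2=[CH:6][C@:7]2([Cl:2])[Cl:1])O1`. As drawn, from left to right, this step is an addition of a singlet carbene to an alkyne (a cyclopropene forms).

One partner, `[Cl:2][C:7][Cl:1]`, is dichlorocarbene. Its central carbon, C7, has two bonds, one to Cl1 and one to Cl2, and it bears no hydrogen. The other partner, `[CH:6]#[C:9]C1OCCO1`, is a terminal alkyne, with C6 and C9 joined by a triple bond. C6 is the end of the chain and carries one hydrogen. C9 carries a dioxolane ring.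

That ring has five members: two oxygens, the carbon between them, and two methylene carbons. The carbon between the oxygens is the one bonded to C9, and it bears one hydrogen of its own. The two methylene carbons are joined to each other and to the oxygens, and no bond to them changes in this step.

Now the bonds. C7 meets the alkyne, and two bonds form, C7-C6 and C7-C9. Both new bonds start from the same carbon, so C6, C7 and C9 close a three-membered ring. C6-C9 drops to a double bond. No bond breaks as drawn: every atom of both partners stands in the one product molecule.

That product is `[Cl:2][C:7]1([Cl:1])[CH:6]=[C:9]1C1OCCO1`, a cyclopropene. In it C7 is a ring carbon with four bonds, to C6, C9, Cl1 and Cl2. C6 still has its hydrogen, C9 still has the dioxolane ring, and these two carbons are the ends of the ring double bond.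

At the reacting atoms, then, the step bears two chlorines on C7, a hydrogen on C6, and on C9 the dioxolane ring, whose two oxygens stand two bonds from C9.

Energies are electronic, at B3LYP-D3(BJ)/def2-SVP in the gas phase, counted from the complex of the two partners; how far a bond has come means the share made of its change in Wiberg bond order between the path's two ends. 2.0 kcal/mol is the barrier, -67.4 kcal/mol the reaction energy. At the saddle point C7-C6 measures 2.21 Å (bond order 0.26) and C7-C9 measures 2.66 Å (bond order 0.21). There the two forming bonds have come 22% of their way on the mean; in its class, 45 steps computed alike, the median is 26% and eight of ten lie between 18% and 31%: this step lies inside that span. Of these steps the half with a reaction energy of -66.8 kcal/mol or under has its saddle points at a median of 26%, the other half at 24%: in this class the two halves do not part clearly; this step is of the more downhill half. Three classes, computed alike and ordered by their median reaction energies, each with that median and, behind it, the median of how far the bonds have come at its saddle points: this step's own class, 45 steps: -66.8 kcal/mol, 26%; 54 steps of the kind a ring closure of an alpha-diazoimine to a 1,2,3-triazole: -22.4 kcal/mol, 20%; 152 steps of the kind a [1,5]-sigmatropic shift of a silyl group around a cyclopentadiene ring: +1.4 kcal/mol, 51%.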